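`c1cc(C[C:9](Cc2ccoc2)=[O+:1][O-:6])co1`

Two methylene groups flank the reacting carbon C9 in `c1cc(C[C:9](Cc2ccoc2)=[O+:1][O-:6])co1`, and its third neighbour, O1, carries the terminal oxygen O6; the product side is drawn as `c1cc(C[C:9]2(Cc3ccoc3)[O:6][O:1]2)co1`. As drawn, from left to right, this step is a closure of a carbonyl oxide to a dioxirane. In the reactant, C9 is joined to O1 by a double bond and to each methylene carbon by a single bond. O1 bears a formal positive charge and O6 a formal negative charge, and the molecule as a whole is neutral. O6 has O1 as its sole neighbour. Each methylene carbon bears two hydrogens and links C9 to a furan ring, at a ring carbon two bonds from the ring oxygen; the two arms are identical as drawn. On the product side, the new bond is C9-O6, which closes onto the formerly terminal oxygen. C9-O1 drops to a single bond. No drawn bond breaks outright, and reactant and product are isomers. C9 now has four neighbours: the two methylene carbons, O1 and O6. Each of the two oxygens has two neighbours and bears no formal charge, and no formal charge remains anywhere in the product. The product contains a three-membered ring made of one carbon and two oxygens, and the ring carbon bears both furan-carrying methylene groups.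

Reaction energies are differences between the reactant and the product, each at its lowest located minimum; electronic energies in the gas phase are used throughout; the two levels differ in how the energy is computed, not in the structures: the geometries are those of B3LYP-D3(BJ)/def2-SVP. From B3LYP-D3(BJ)/def2-SVP to ωB97M-V/def2-TZVP this step's reaction energy goes from -19.2 kcal/mol to -24.4 kcal/mol: the reaction energy shifts by -5.2 kcal/mol. Within the class, over 32 counted steps, shifts run from -5.9 kcal/mol to -3.8 kcal/mol in eight cases of ten, with a median of -4.6 kcal/mol; this step is among those counted and lies inside that span. As to a further step of the class, its reaction energy at B3LYP-D3(BJ)/def2-SVP less 4.6 kcal/mol stands for the one at ωB97M-V/def2-TZVP, allowing 1.3 kcal/mol, that span's farthest reach from its median; what the margin covers is the shift's spread among the counted steps, not the error of either level. On this step: -19.2 kcal/mol less 4.6 kcal/mol gives -23.8 kcal/mol, against -24.4 kcal/mol at ωB97M-V/def2-TZVP; the two values lie 0.6 kcal/mol apart, inside the margin; the rule aside, 5.2 kcal/mol separates the value at B3LYP-D3(BJ)/def2-SVP from the value at ωB97M-V/def2-TZVP.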